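`[CH2:8]=[N+:1]=[N-:7].N#Cc1cccc([C:3]#[CH:5])c1`

Notes to self on this one. Bonds to make: C8-C5 and N7-C3. Bonds to break outright: none, since every atom keeps the neighbours it starts with. The step as drawn: `[CH2:8]=[N+:1]=[N-:7].N#Cc1cccc([C:3]#[CH:5])c1>>N#Cc1cccc([C:3]2=[CH:5][CH2:8][N:1]=[N:7]2)c1`

As drawn, from left to right, this step is a 1,3-dipolar cycloaddition of a diazo compound to an alkyne.

Reading the left side: the three-atom chain runs C8, N1, N7, with C8 as the methylene end, N1 carrying the formal plus charge and N7 the formal minus charge. The other partner carries a triple bond between C3 and C5. C3 is bonded to the benzene ring, C5 is the terminal carbon with its one hydrogen, and a cyano group stands on the ring meta to the triple bond.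

Reading the right side: C8 is now joined to C5, the hydrogen-bearing carbon, and N7 to C3, the carbon bonded to the benzene ring. Going round the new ring: C3, C5, C8, N1, N7, back to C3. C8 keeps its two hydrogens and C5 keeps its one. C8-N1 drops to a single bond. C5-C3 is drawn triple on the left and double on the right. N1-N7 is drawn double on both sides. The formal charges on N1 and N7 are gone on the right. The product as drawn holds a five-membered ring, and the benzene ring and the cyano group look the same on both sides.

Conventions for everything below: barriers are counted from the complex of the two partners; unless something else is named they are given in electronic energy, in the gas phase, at B3LYP-D3(BJ)/def2-SVP. Also, the bond orders are of Wiberg's kind, in the IAO basis.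

Where does the transition state lie? The transition state lies at 26% of the stretch of the path in which the bonds change. The bonds to read at that point are C8-C5 and N7-C3. At 26% of the stretch of the path in which the bonds change the electronic energy at B3LYP-D3(BJ)/def2-SVP in the gas phase is 15.5 kcal/mol above the complex of the two partners, with C8-C5 at 2.16 Å (bond order 0.35), N7-C3 at 2.54 Å (0.18).

How high is the barrier? The calculation gives a barrier in electronic energy above the complex of the two partners at B3LYP-D3(BJ)/def2-SVP in the gas phase that comes to 15.5 kcal/mol. Next to it stands a barrier in electronic energy above the complex of the two partners at ωB97M-V/def2-TZVP//B3LYP-D3(BJ)/def2-SVP in the gas phase that comes to 18.1 kcal/mol.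

Which of the two new bonds has come further at the transition state? At the transition state, C8-C5 is further along than N7-C3. And how far have the bond changes come there overall? Judged by how far the bond changes have come at the transition state, 25% on average (under 40% early, over 60% late), the transition state is early; the per cent of the stretch says where it lies on the way, which is another measure.

Do C8-C5 and N7-C3 change together, or one after the other? Along the path N7-C3 lags behind C8-C5. C8-C5 is half changed at 36% of the stretch of the path in which the bonds change, and N7-C3 is half changed at 63% of that stretch. The path has a single stage.

Both new bonds are drawn as single bonds on the right. With that in mind, read C8-C5 and N7-C3 once more. At 97% of the stretch of the path in which the bonds change the electronic energy at B3LYP-D3(BJ)/def2-SVP in the gas phase is 38.7 kcal/mol below the complex of the two partners, with C8-C5 at 1.51 Å (bond order 1.02), N7-C3 at 1.59 Å (0.95). At 97% of that stretch the path is not yet at its end: the energy there lies 13.9 kcal/mol above the minimum at the product end of the path. The calculation gives a reaction energy in electronic energy between the minima at the two ends of the path at B3LYP-D3(BJ)/def2-SVP in the gas phase that comes to -52.6 kcal/mol.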